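`[Au+:5]<-1(<-[C:2](c2c([NH2:1])ccc(/C=C/C(O[C@H]3NC(=O)[C@H]3[C@@H](C)O)=O)c2)#[C:4]1C)<-[P:3](C(C)C)(C(C)C)C(C)C>>[Au:5](<-[P:3](C(C)C)(C(C)C)C(C)C)[C:2]1=[C:4]([NH2+:1]c2c1cc(/C=C/C(O[C@H]1NC(=O)[C@H]1[C@H](O)C)=O)cc2)C`

You asked what this complex does next, and the drawing itself is the place to begin. Start at the far end, on the lactam ring. A hydroxyethyl group sits on one of its carbons, and the ring carbon next to the lactam nitrogen carries the oxygen of an ester. Follow that ester along its alkene and you reach a benzene ring. Neighbouring carbons of this ring hold the amine nitrogen N1 and the alkyne carbon C2. C2 is triply bonded to C4, which bears a methyl group, and this alkyne lends its electrons side-on to the gold atom Au5, where the walk ends. At the start Au5 holds triisopropylphosphine. The source of both energies and geometries is a neural network potential named OrbMol v2. The whole is a singly charged cation, treated without a counterion. This is a single step of the cycle, from a complex treated as already formed. Now read the change off the drawing: as drawn, C4-N1 forms, and Au5-C4 breaks. What happens here is the closure of a five-membered ring by a neighbouring heteroatom on a gold-bound alkyne. The new ring takes in N1, C4, C2 and the benzene carbons that join N1 to C2.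

The drawing leaves the timing open. How far apart are N1 and C4 at the crest, and how much of its hold on C4 has Au5 kept there? C4-N1 runs from 2.31 Å at the top of the barrier to 1.53 Å in the final form. Au5-C4 measures 2.88 Å at the top of the barrier, against 2.30 Å in the starting form and 3.16 Å in the final form. Does the gold slide along the alkyne toward C2? Au5-C2 is 2.28 Å in the starting form, 2.11 Å at the top of the barrier and 2.07 Å in the final form. The angle Au5-C2-C4 is 76° in the starting form, 115° at the top of the barrier and 135° in the final form. What becomes of the triple bond? C2-C4 runs from 1.23 Å through 1.26 Å at the top of the barrier to 1.33 Å. And what does Au5 do with P3 all this while? Au5-P3 stands at 2.31 Å at the top of the barrier, against 2.32 Å in the starting form and 2.32 Å in the final form, and at the top of the barrier the angle P3-Au5-C2 is 168°, in the final form 170°.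

Last comes the cost. OrbMol v2 imitates ωB97M-V/def2-TZVPD, and a small network taught at that level on similar steps corrected its electronic energies. How much does the passage take, and on which side does it end? The measure is gas-phase electronic energy, from the starting minimum. The passage takes an activation barrier of 16.4 kcal/mol. The path was traced from one starting conformer. The step ends 1.8 kcal/mol below its start, and the final complex faces 18.2 kcal/mol for the reverse step. Keep one caution beside that figure: zero-point energy is left out of the electronic energies.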